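Start with what sits on the reacting atoms, as drawn: `[CH2:2]=[O+:8][O-:5].CC(C)(C)OC(=O)[CH:6]=[CH2:3]>>CC(C)(C)OC(=O)[C@H:6]1[O:5][O:8][CH2:2][CH2:3]1`. As drawn, from left to right, this step is a 1,3-dipolar cycloaddition of a carbonyl oxide to an alkene. The left-hand molecule, `[CH2:2]=[O+:8][O-:5]`, is the carbonyl oxide, a chain of three atoms. Its C2 is a methylene end with two hydrogens, double-bonded to O8, which carries the formal plus charge; O5, bonded to O8 alone, carries the formal minus charge. The right-hand molecule, `CC(C)(C)OC(=O)[CH:6]=[CH2:3]`, is the tert-butyl ester of acrylic acid. Its C3 is a bare methylene end, double-bonded to C6, and C6 carries one hydrogen and the ester group, attached through the carbonyl carbon. The product side is one neutral molecule, `CC(C)(C)OC(=O)[C@H:6]1[O:5][O:8][CH2:2][CH2:3]1`, with a five-membered ring made of C2, C3, C6, O5 and O8. Two bonds form: C2-C3 joins the two methylene carbons, and O5-C6 joins the terminal oxygen to the ester-bearing carbon. C2-O8 drops to a single bond, and C3-C6 drops to a single bond. Both formal charges are gone on the product side. C6 now bears O5, C3, one hydrogen and the ester group, and it is drawn as a stereocentre. The geometries come from B3LYP-D3(BJ)/def2-SVP and stay the same at both levels; by reaction energy is meant the difference between the separate, relaxed molecules of the two sides; electronic energies in the gas phase are used throughout. From B3LYP-D3(BJ)/def2-SVP to B3LYP-D3(BJ)/def2-TZVP this step's reaction energy goes from -65.4 kcal/mol to -58.6 kcal/mol; the shift is +6.8 kcal/mol. Over 241 counted steps of this class, the median shift is +7.1 kcal/mol, with eight of ten between +6.5 kcal/mol and +8.1 kcal/mol; this step is among those counted and lies inside that span. Given a further step of the class, its reaction energy at B3LYP-D3(BJ)/def2-SVP plus 7.1 kcal/mol stands for the one at B3LYP-D3(BJ)/def2-TZVP, usually to within 1.0 kcal/mol, as far as that span reaches from the median; what the margin covers is the shift's spread among the counted steps, not the error of either level. This step by the rule: -65.4 kcal/mol plus 7.1 kcal/mol comes to -58.3 kcal/mol, where B3LYP-D3(BJ)/def2-TZVP gives -58.6 kcal/mol; 0.3 kcal/mol apart, inside the margin.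

How often such an estimate holds was counted on some computed cases of the class; for further cases it may hold less often.

B3LYP-D3(BJ)/def2-TZVP puts this step's reaction energy too high: on the same geometries ωB97M-V/def2-TZVP gives -69.1 kcal/mol.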